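Question: for the step `C[C:7](=O)[C@@:1]1(O)C[CH-:5][O+:6]=[N:9]1>>C[C:7](=O)[CH:5]1C[C:1](O)=[N:9][O:6]1`, how high is the barrier, how long are the two changing bonds at the saddle point, and where on the path does the saddle point lie?

The forecaster could see the two drawn structures, the list of bonds that change, and the method and medium to be used. It could see no energy, no length and no bond order. The reactant `C[C:7](=O)[C@@:1]1(O)C[CH-:5][O+:6]=[N:9]1` is a five-membered ring. C1 bears a hydroxyl group and the acetyl group whose carbonyl carbon is C7. One methylene group separates C1 from C5. C5 is drawn with a negative formal charge and is bonded to O6, which is drawn with a positive formal charge and a double bond to N9. N9 is joined to C1 and completes the ring. In the product `C[C:7](=O)[CH:5]1C[C:1](O)=[N:9][O:6]1` the acetyl group stands on C5, the formal charges are gone, O6-N9 has become a single bond, and the ring carries a drawn double bond between C1 and N9. The bond C5-C7 forms and the bond C1-C7 breaks, so the acetyl group moves across the ring from one carbon to another.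

From these drawings the forecaster reasoned that the reactant is a species of separated charge and that removing this separation should release much energy. It pictured a bridged shift in which C7 would swing toward C5 while its bond to C1 stretches. The forecaster argued that the negatively charged carbon would act as a nucleophile and that the carbonyl carbon should accept its attack easily. The forecaster thought that the hydroxyl group on C1 would help that carbon to let go. A nucleophile so near a carbonyl carbon should, in the forecaster's view, meet an easy climb. The forecaster concluded that a strongly energy-releasing step should have an early transition state. The breaking bond was expected to be only somewhat stretched there, and the forming bond was expected to be still long.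

Now the calculation, beginning with geometry. At the start of the path the optimised structure has C1-C7 measuring 1.55 Å at the reactant end of the path. The saddle point is identified by a single imaginary frequency of 437i cm-1. For the breaking bond it shows C1-C7 measuring 1.89 Å at the transition state. The forecast of 1.72 Å for C1-C7 was 0.17 Å too short. The new bond comes next: the same structure has C5-C7 measuring 2.38 Å. On this distance, the forecast of 2.15 Å for C5-C7 was 0.23 Å too short. Once the shift is complete, the path ends with C5-C7 measuring 1.54 Å at the product end of the path.

How far have the bonds changed at the saddle point? A convention is needed to answer: the charges are IAO charges and the bond orders are of Wiberg's kind, in the IAO basis, at B3LYP-D3(BJ)/def2-SVP. By this count the saddle point has C1-C7 with a bond order of 0.52 at the transition state and C5-C7 with a bond order of 0.25. Expressed as progress, C1-C7 has made 42% of its change in bond order, and C5-C7 has made 25% of its change in bond order. The mean is also available: on average the two forming and breaking bonds stand at 34% of their change in bond order. As to the position of the saddle point, the blind forecast that the transition state would be early holds: this is an early transition state. Two of the ring bonds that only change their computed order stand at C5-O6, drawn single on both sides, with a bond order of 1.20 at the transition state and C1-N9 with a bond order of 1.23. Regarding the course of the changes, along the path the bonds change in one stage.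

The energies remain. Their convention is this: what follows is electronic energy at ωB97M-V/def2-TZVP on geometries from B3LYP-D3(BJ)/def2-SVP in the gas phase wherever nothing else is named, with each barrier counted from the minimum at the reactant end of the path. Between its two ends the step has a reaction energy of -47.5 kcal/mol in electronic energy between the minima at the two ends of the path at ωB97M-V/def2-TZVP//B3LYP-D3(BJ)/def2-SVP in the gas phase. The climb to the saddle point comes out as a 22.2 kcal/mol barrier in electronic energy above the minimum at the reactant end of the path at ωB97M-V/def2-TZVP//B3LYP-D3(BJ)/def2-SVP in the gas phase. The blind forecast of 14.0 kcal/mol for the barrier in electronic energy above the minimum at the reactant end of the path at ωB97M-V/def2-TZVP//B3LYP-D3(BJ)/def2-SVP in the gas phase was 8.2 kcal/mol too low.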